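How does an imine hand over both its hydrogen and its formyl group to ethene in one step? I begin with the structures. The reactants are `[CH2:7]=[CH2:9]` and `C=C/[C:2](=[N:6]/[H])[CH:8]=O`. The products are `C=C[C:2]#[N:6]` and `O=[CH:8][CH2:9][CH3:7]`.

I list the changes. C7-H6 forms. C9-C8 forms. H6-N6 breaks. C8-C2 breaks. That makes four bonds formed or broken. In the product, C2 and N6 share a triple bond, and C9 and C7 share a single bond.

I look at the neighbours. C2 carries a vinyl group, the imine nitrogen N6 and the formyl carbon C8. C8 carries the aldehyde oxygen. H6 is on N6. Both carbons of ethene are plain methylene ends.

I count the ring. H6, N6, C2, C8, C9, C7, and back to H6. Six atoms. Every changing bond lies in that ring.

Now the questions. How long are the four bonds at the saddle point? Which of the two new bonds has come further, the one to hydrogen or the one between carbons? Do the two breaking bonds differ?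

Lengths to begin with. The optimised saddle point has 1.43 Å for C7-H6 and 1.70 Å for C9-C8 and 1.17 Å for H6-N6 and 1.77 Å for C8-C2 at the transition state.

Lengths of unlike bonds are awkward to set side by side. I need bond orders, and a definition: by bond order is meant the Wiberg bond order in the IAO basis, by charge the IAO charge, at B3LYP-D3(BJ)/def2-SVP on the data set's geometries. On the two new bonds, the bond order of C7-H6 at the transition state, 0.32, is smaller than that of C9-C8, 0.73. As shares of each bond's own change, C9-C8 has made 73% of its change in bond order at the transition state, and C7-H6 has made 33% of its change in bond order. I commit to that: at the transition state, C9-C8 is further along than C7-H6.

Next the breaking bonds, where the bond order of H6-N6 at the transition state, 0.59, and that of C8-C2, 0.62, are about the same. Their shares: H6-N6 has made 35% of its change in bond order at the transition state, and C8-C2 has made 35% of its change in bond order. The new carbon-carbon bond against the old one on the same atom C8: at the transition state, C9-C8 is further along than C8-C2.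

What about the two bonds that only shift in order? The calculation gives a bond order of 2.07 for C2-N6 at the transition state and a bond order of 1.23 for C9-C7.

Does the saddle point look like the reactants or like the products? Over the ring, on average the four forming and breaking bonds stand at 44% of their change in bond order at the transition state, and this is a central transition state. How evenly the changes are spread is captured by a synchronicity of 0.78 at the transition state.

Only now the energies. A convention is due: energies are given in electronic energy at B3LYP-D3/TZVP in the gas phase, unless something else is named, and a barrier is counted from the separate reactants, each as the data set optimised it on its own. The energies are the RGD1 data set's own, at B3LYP-D3/TZVP; the set assigned the saddle point to this reaction with a trained classifier and reports no path followed from it at a DFT level; bond orders and charges are ours, at B3LYP-D3(BJ)/def2-SVP on the data set's geometries.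

How high is the climb? The calculation gives a barrier in electronic energy at B3LYP-D3/TZVP in the gas phase (above the separate reactants, each as the data set optimised it on its own) that comes to 50.5 kcal/mol. How do the two sides compare? The calculation gives a reaction energy in electronic energy at B3LYP-D3/TZVP in the gas phase (between the molecules of the two sides, each as the data set optimised it on its own) that comes to -21.0 kcal/mol. And the way back? For that direction the calculation gives a 71.6 kcal/mol reverse barrier in electronic energy at B3LYP-D3/TZVP in the gas phase (above the separate products, each as the data set optimised it on its own).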